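Groups on the reacting atoms first, straight off the drawing: `CS[C:3](=[S:1])[O:4][CH2:7][CH2:9]N(C)C(C)=O>>CS[C:3]([SH:1])=[O:4].CC(=O)N(C)[CH:9]=[CH2:7]`. The step drawn here, read from left to right, is a Chugaev elimination.

The reactant `CS[C:3](=[S:1])[O:4][CH2:7][CH2:9]N(C)C(C)=O` is one open chain. At one end sits C3, with three neighbours: the thione sulfur S1 on a double bond, a methylthio group on a single bond, and the oxygen O4 on a single bond. O4 links C3 to the methylene carbon C7. C7 is joined to C9, which carries two hydrogens, one of them the named H9, plus the nitrogen of an amide. That nitrogen bears a methyl group and an acetyl group. Note the path from sulfur to hydrogen: S1, C3, O4, C7, C9, then H9. Those are the reacting atoms, and at the saddle point they form a ring of six atoms.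

Now the changes, all in the same step. One bond forms and two break. H9-S1 is the new bond, and H9-C9 breaks, handing H9 from carbon to sulfur. C7-O4 breaks too, and that is the link between the two product molecules. In `[CH2:7]=[CH:9]N(C)C(C)=O`, C9-C7 rises to a double bond: the new feature is a vinyl group on the amide nitrogen, whose methyl and acetyl groups stay as drawn. In `CS[C:3](=[O:4])[SH:1]`, O4-C3 rises to a double bond and C3-S1 drops to a single bond: C3 now bears a carbonyl oxygen, a thiol sulfur holding H9, and its original methylthio group.

Electronic energies in the gas phase, barriers from the reactant at its lowest located minimum; both levels on geometries from B3LYP-D3(BJ)/def2-SVP. This step's barrier is 42.1 kcal/mol at B3LYP-D3(BJ)/def2-SVP and 48.4 kcal/mol at ωB97M-V/def2-TZVP: it moves by +6.3 kcal/mol. The 73 steps of its class computed alike show +6.2 kcal/mol in the median for that change, eight of ten between +5.4 kcal/mol and +7.7 kcal/mol: this step lies inside that span. For a next step of this class computed alike: add the class's median to the barrier at B3LYP-D3(BJ)/def2-SVP and allow for 1.5 kcal/mol: in eight of ten or more of these steps the sum lay that near the barrier at ωB97M-V/def2-TZVP. For this step the sum is 48.3 kcal/mol and the barrier at ωB97M-V/def2-TZVP 48.4 kcal/mol: 0.1 kcal/mol apart, within the allowance; with nothing added the two barriers lie 6.3 kcal/mol apart; this step is itself among the 73 steps counted.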